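`CCOC(=O)[C:9]#[N+:4][S-:2].C[C:8](C)=[CH:1]CC#N`

Here you have two bonds to make, C9-C8 and S2-C1, in this reaction: `CCOC(=O)[C:9]#[N+:4][S-:2].C[C:8](C)=[CH:1]CC#N>>CCOC(=O)[C:9]1=[N:4][S:2][C@@H:1](CC#N)[C:8]1(C)C`. As drawn, from left to right, this step is a 1,3-dipolar cycloaddition of a nitrile sulfide to an alkene.

What are you looking at on the left? One molecule is `CCOC(=O)[C:9]#[N+:4][S-:2]`, and its reacting atoms are the chain C9, N4 and S2. C9 is triply bonded to N4, N4 carries the formal positive charge, and S2 carries the formal negative charge. S2 is the end of the chain: its one bond goes to N4. C9 bears one substituent, the ethyl ester group, attached through its carbonyl carbon.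

The other molecule is `C[C:8](C)=[CH:1]CC#N`, and its double bond is C8-C1. What sits at the two ends of that bond? C8 bears two methyl groups and no hydrogen. C1 bears one hydrogen and a methylene carbon, and that methylene carbon carries the cyano group.

So which end of the alkene goes where? As drawn, C9 bonds to C8, the carbon with the two methyl groups, and S2 bonds to C1, the carbon with the hydrogen. Two further bonds change in order: C9-N4 drops to a double bond and C8-C1 drops to a single bond.

What is new in the product, `CCOC(=O)[C:9]1=[N:4][S:2][C@@H:1](CC#N)[C:8]1(C)C`? It has a five-membered ring of C9, N4, S2, C1 and C8, and the formal charges are gone. C8 is now a quaternary ring carbon with its two methyl groups, and C1 is a stereocentre bearing its hydrogen and the cyanomethyl chain.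

On geometries from B3LYP-D3(BJ)/def2-SVP throughout: electronic energies in the gas phase, with barriers from the separated molecules. The barrier of this step: 4.8 kcal/mol at B3LYP-D3(BJ)/def2-SVP; 9.8 kcal/mol at ωB97M-V/def2-TZVP; the move, +5.0 kcal/mol. For that change the class's median is +5.1 kcal/mol over 453 steps computed alike; eight of ten lie between +4.1 kcal/mol and +6.2 kcal/mol; this step lies inside that span. For a next step of this class computed alike: add the class's median to the barrier at B3LYP-D3(BJ)/def2-SVP and allow for 1.1 kcal/mol: so near the sum came to the barrier at ωB97M-V/def2-TZVP in eight of ten or more of these steps. For this step too the sum came within the allowance: 9.9 kcal/mol, 0.1 kcal/mol from its barrier at ωB97M-V/def2-TZVP.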